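`CO/[CH:1]=[CH:7]/[CH:4]=[CH2:8].O=C(C1CC1)[CH:6]=[CH2:9]`

What is the barrier of this step, and how does its value depend on the level of theory?

A methoxy group sits on C1, at one end of the chain C1, C7, C4 and C8, and a carbonyl group bearing a cyclopropyl ring sits on C6, next to the methylene end C9: `CO/[CH:1]=[CH:7]/[CH:4]=[CH2:8].O=C(C1CC1)[CH:6]=[CH2:9]>>CO[C@@H:1]1[CH:7]=[CH:4][CH2:8][CH2:9][C@@H:6]1C(=O)C1CC1`. The step drawn here, read from left to right, is a Diels-Alder reaction. The bonds C8-C9 and C1-C6 form. C4-C7 rises to a double bond, C8-C4 drops to a single bond, C7-C1 drops to a single bond, and C9-C6 drops to a single bond.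

The forecaster reasoned that the methoxy group on C1 would push electron density into the diene and that the carbonyl group on C6 would pull density from the alkene. The forecaster judged the partners well matched and expected a barrier lower than that of an unactivated diene and alkene. The forecaster reasoned that trading two pi bonds for two sigma bonds should release energy, and it expected lost conjugation in both partners to offset part of that gain.

For the numbers, unless the sentence names something else, read every energy as electronic energy at ωB97M-V/def2-TZVP on geometries from B3LYP-D3(BJ)/def2-SVP in the gas phase and every barrier as measured from the separated molecules. The calculation gives a 13.7 kcal/mol barrier above the separated molecules, in electronic energy at ωB97M-V/def2-TZVP//B3LYP-D3(BJ)/def2-SVP in the gas phase. The blind forecast of 17.0 kcal/mol for the barrier in electronic energy above the separated molecules at ωB97M-V/def2-TZVP//B3LYP-D3(BJ)/def2-SVP in the gas phase turned out 3.3 kcal/mol too high.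

The level of theory is the next question. On the geometries optimised at B3LYP-D3(BJ)/def2-SVP, the saddle point's and those of the minima on both sides, the barrier in electronic energy above the separated molecules in the gas phase comes to 6.3 kcal/mol at B3LYP-D3(BJ)/def2-SVP, 9.5 kcal/mol at M06-2X/6-31G(d), 4.6 kcal/mol at PBE0-D3(BJ)/def2-SVP and 13.7 kcal/mol at ωB97M-V/def2-TZVP. Each level can now be set against the one that made the geometries. With B3LYP-D3(BJ)/def2-SVP as the reference, M06-2X/6-31G(d)//B3LYP-D3(BJ)/def2-SVP gives a barrier, counted from the separated molecules, that is 3.2 kcal/mol higher, in electronic energy in the gas phase. In the same comparison, with B3LYP-D3(BJ)/def2-SVP as the reference, PBE0-D3(BJ)/def2-SVP//B3LYP-D3(BJ)/def2-SVP gives a barrier, counted from the separated molecules, that is 1.7 kcal/mol lower, in electronic energy in the gas phase.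

Last comes where the step leads. The path has a -39.2 kcal/mol reaction energy between the minima at the two ends of the path, in electronic energy at ωB97M-V/def2-TZVP//B3LYP-D3(BJ)/def2-SVP in the gas phase. It also has a -35.4 kcal/mol reaction energy between the minima at the two ends of the path, in electronic energy at B3LYP-D3(BJ)/def2-SVP in the gas phase. The calculation adds a -42.0 kcal/mol reaction energy between the separate, relaxed molecules of the two sides, in electronic energy at ωB97M-V/def2-TZVP//B3LYP-D3(BJ)/def2-SVP in the gas phase. The blind forecast of -39.0 kcal/mol for the reaction energy in electronic energy between the separate, relaxed molecules of the two sides at ωB97M-V/def2-TZVP//B3LYP-D3(BJ)/def2-SVP in the gas phase turned out 3.0 kcal/mol too high.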